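Bonds to track in `F[B-:6](F)([CH2:4][CH:8]=[CH2:2])[N+:5](C1CC1)=[CH2:1]>>F[B:6](F)[N:5](C1CC1)[CH2:1][CH2:2][CH:8]=[CH2:4]`: C2-C1 has to be made and C4-B6 has to be broken.

As drawn, from left to right, this step is a transfer of the allyl group from boron to the imine carbon within the adduct of an allylborane with an imine, over a ring of six, giving an aminoborane.

The left side is a single molecule, `[CH2:2]=[CH:8][CH2:4][B-:6](F)(F)[N+:5](=[CH2:1])C1CC1`, overall neutral, with formal charges on two bonded atoms: minus on B6, plus on N5. B6 carries two fluorines as well as the allyl chain, which is attached through C4 and has its double bond between C8 and C2. That makes C2 a methylene end. N5 carries a cyclopropyl group and is double-bonded to C1, a second methylene end. The right side is again a single molecule, `[CH2:4]=[CH:8][CH2:2][CH2:1][N:5]([B:6](F)F)C1CC1`, and neither B6 nor N5 has a formal charge there. The new bond C2-C1 joins the two methylene ends. C4-B6 is lost, and boron has no carbon attached on the product side. N5-C1 drops to a single bond. In the chain, C2-C8 drops to a single bond and C8-C4 rises to a double bond, with C4 now a methylene end of the alkene. The allyl unit has changed its point of attachment: C4 on the left, C2 on the right. N5 now bears a chain of four carbons, running C1, C2, C8, C4. At the transition state the six-atom ring is a boat.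

The level is B3LYP-D3(BJ)/def2-SVP in the gas phase, for geometries and harmonic frequencies too; throughout this class one molecule becomes another; each reaction energy is the difference between the reactant and the product, each at its lowest located minimum: what the product side has, less what the reactant side has; free energies are for ideal gases at 298.15 K, each species at 1 atm; the entropy term of a correction is minus that temperature times the change of entropy, so a loss of entropy gives it a plus sign. A correction of +1.4 kcal/mol leads from this step's reaction energy of -26.8 kcal/mol in electronic energy to -25.4 kcal/mol in free energy. The correction splits into +1.7 kcal/mol from zero-point energy and thermal enthalpy and -0.3 kcal/mol from the entropy term. Over all 17,607 computed steps in which one molecule becomes another, whatever their class, none larger than 26 non-hydrogen atoms, the middle one of the corrections is +0.1 kcal/mol; four in five stay between -1.6 kcal/mol and +3.1 kcal/mol; for a step whose class is not counted, that gives the rule by the count of molecules: the electronic reaction energy as it stands, margin 3.0 kcal/mol. In this one class 192 steps are counted: median correction +1.5 kcal/mol, four fifths of them between +0.5 kcal/mol and +2.6 kcal/mol; this step lies inside that range. Knowing the class sharpens the estimate: add 1.5 kcal/mol to the electronic reaction energy of a further step to reach the one in free energy, margin 1.1 kcal/mol, which is that range's greatest distance from the median and holds at least four in five of the counted corrections; neither margin says how accurate a reaction energy is at this level: each measures the spread of the correction; a class whose margin is over half of its median (1.1 kcal/mol on 1.5 kcal/mol) settles the correction's sign in four cases of five and leaves its size between +0.5 kcal/mol and +2.6 kcal/mol: the sign carries over, the amount does not. Here the rule by the count of molecules leaves -26.8 kcal/mol as it stands, and the calculation gives -25.4 kcal/mol: a gap of 1.4 kcal/mol, inside that rule's margin of 3.0 kcal/mol. The class's rule yields -26.8 kcal/mol plus 1.5 kcal/mol, that is -25.3 kcal/mol, and leaves 0.1 kcal/mol to the computed -25.4 kcal/mol: inside the class's margin of 1.1 kcal/mol; on this step the class's rule is the closer of the two.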